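What can a drawing alone settle, and what has to wait for a number? The forecaster could see the structures, the bonds marked to change, the level and the medium, and it saw no number of the calculation. The reaction as drawn is `c1cc(c(CC[C@H]2C[N:4](CCC2(F)F)Cc2c[nH]c3cccc(c32)F)cc1)F.c1c(ccc(F)c1)[CH2:2][Br:8]>>Fc1ccc([CH2:2][N@@+:4]2(Cc3c[nH]c4cccc(F)c34)CCC(F)(F)[C@@H](CCc3ccccc3F)C2)cc1.[Br-:8]`.

What do the structures themselves settle? The saturated ring of the substrate has six atoms, and one of its carbons bears two fluorines. N4 is a member of that ring and is bonded to three carbons. C2 is a methylene carbon between the fluorophenyl ring and Br8. N4-C2 forms and C2-Br8 breaks. In the product N4 bears four carbons and a positive formal charge, and Br8 stands apart as bromide. What happens here is a substitution of halide by a tertiary amine.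

What could be reasoned beyond that? The forecaster reasoned that two neutral molecules would become a charge-separated pair. The forecaster argued that the benzylic position would help and that bromide would leave readily. The forecaster thought that the three carbons on N4 would make the approach harder and that the ring fluorines would make the nitrogen somewhat less nucleophilic. The forecaster assumed that polarised hydrogens might stabilise the departing bromide. The forecaster reasoned that joining two molecules into one would add an entropy penalty to the electronic barrier. The forecaster expected the carbon-bromine bond to be strongly stretched at the saddle point. The forecaster pictured a fairly advanced forming bond between N4 and C2 at a loose benzylic centre.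

What has to be known now is how high the step stands. Energies and geometries were taken from OrbMol v2 (a neural network potential). The zero is the separate molecules, in gas-phase free energy (298 K, 1 atm, low modes treated after Grimme), if nothing else is said. The calculation assigns this step a barrier of 36.7 kcal/mol. The blind forecast of 26.0 kcal/mol for the barrier ended up 10.7 kcal/mol too low. One initial conformer stands behind the barrier.

What does the saddle point look like, bond by bond? Bond orders (Wiberg) and charges were taken from GFN2-xTB. The optimised structure shows an N4-C2 bond order of 0.27 at the saddle point beside a C2-Br8 bond order of 0.52.

How is charge shared between the two molecules in that same structure? The substrate has given up charge at the transition state, and the fluorobenzyl bromide has taken up charge at the saddle point.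

That leaves the distances, taken one bond at a time. For the new bond, the product supplies the reference, with N4-C2 at 1.52 Å at the product end of the path. The saddle point has N4-C2 measuring 2.10 Å in the transition state. The guess of 2.12 Å for N4-C2 proved 0.02 Å too long.

And the bond to bromine? The reactant supplies its reference, with C2-Br8 measuring 1.96 Å at the path's reactant end. The saddle point shows C2-Br8 at 2.50 Å in the transition structure. The forecast of 2.55 Å for C2-Br8 proved 0.05 Å too long. The potential aims to copy ωB97M-V/def2-TZVPD.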